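`O=C1CC[N+:1](=[CH2:7])[N-:5]1.C[C:4]#[C:9]c1ccc(Cl)cc1`

Bonds to make: C7-C4 and N5-C9, both new in `O=C1CC[N+:1](=[CH2:7])[N-:5]1.C[C:4]#[C:9]c1ccc(Cl)cc1>>C[C:4]1=[C:9](c2ccc(Cl)cc2)[N:5]2C(=O)CC[N:1]2[CH2:7]1`. The step drawn here, read from left to right, is a 1,3-dipolar cycloaddition of an azomethine imine to an alkyne. Start with the azomethine imine `[CH2:7]=[N+:1]1CCC(=O)[N-:5]1`. Its ring has five atoms: N1, N5, a carbonyl carbon and two methylene carbons. N5 carries the formal negative charge and is bonded to N1 and to the carbonyl carbon. N1 carries the formal positive charge and holds C7 outside the ring as a methylene end, joined by a double bond; its remaining neighbour is a ring methylene. The alkyne `C[C:4]#[C:9]c1ccc(Cl)cc1` is internal: C4 bears a methyl group, C9 bears a para-chlorophenyl group, and a triple bond joins the two carbons. The pairing as drawn puts the methylene end C7 on the methyl-bearing C4 and the negatively charged N5 on the aryl-bearing C9. Nothing breaks outright. C7-N1 drops to a single bond. C4-C9 drops from a triple to a double bond. What is new in `C[C:4]1=[C:9](c2ccc(Cl)cc2)[N:5]2C(=O)CC[N:1]2[CH2:7]1` is a five-membered ring of C4, C9, N5, N1 and C7, fused to the original ring through the nitrogen-nitrogen bond and free of formal charges. C4 now bears the methyl group and C7, C9 bears the aryl group and N5, and C7 is a ring methylene. Geometries from B3LYP-D3(BJ)/def2-SVP; on them electronic energies in the gas phase, barriers from the separated molecules. From B3LYP-D3(BJ)/def2-SVP to B3LYP-D3(BJ)/def2-TZVP this step's barrier goes from 5.9 kcal/mol to 10.3 kcal/mol: by +4.4 kcal/mol. Over 392 steps of the class, computed alike, that change has a median of +4.2 kcal/mol; its middle eight tenths run from +3.2 kcal/mol to +5.2 kcal/mol: this step lies inside that span. Take the barrier at B3LYP-D3(BJ)/def2-SVP of a next step computed alike and add the median of its class; the barrier at B3LYP-D3(BJ)/def2-TZVP should lie within 1.0 kcal/mol of that: of the steps counted, eight of ten or more bear that out. Before anything is added, this step's two barriers stand 4.4 kcal/mol apart; the sum comes to 10.1 kcal/mol with the median, 0.2 kcal/mol away: within the allowance. The 392 steps counted include this step.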